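Look first at what the forecaster had in hand: the drawn structures, the bonds that change, the level, the medium and the question asked. What it could not see was any number of the calculation, so you start exactly where it started. Here is the drawing: `c1c(c2C(N(C)C[C@H](Oc2c[n:6]1)CCN(C)C)=O)Cl.C[CH2:1][Br:8]>>c1c2O[C@H](CCN(C)C)CN(C(=O)c2c(Cl)c[n+:6]1[CH2:1]C)C.[Br-:8]`. The drawing shows a displacement of halide from an alkyl halide by a pyridine-type nitrogen.

What can you read off it? N6 is the ring nitrogen of the substrate, and C1 is the methylene carbon of the bromoethane, bonded to Br8. N6-C1 forms and C1-Br8 breaks. Two neutral reactants give a ring cation and a bromide anion. The substrate also carries a chlorine on that ring, a fused second ring holding an oxygen and an amide carbonyl, and a dimethylamino side chain. None of these groups has a bond on the list of changes.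

So how would you reason from there? The forecaster reasoned that two neutral partners becoming an ion pair would have only their mutual attraction to ease the separating charges, and that this should weigh on the barrier. It reasoned that the chlorine and the carbonyl group would draw electron density from the ring. The nitrogen lone pair should then be a poorer donor than in plain pyridine, which should add to the barrier. The forecaster thought the methyl group on C1 would add to the barrier as well. For the geometry, it expected C1-Br8 to be strongly stretched at the transition state, and it expected N6-C1 to be clearly longer there than in the product.

Now for the numbers. The origin of both energies and geometries is a neural network potential named OrbMol v2. Barriers count from the two partners' complex, in gas-phase free energy (low modes after Grimme, 298 K, 1 atm), unless said otherwise.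

How large is the barrier, then? The calculation arrives at a 35.0 kcal/mol barrier. The blind guess of 31.0 kcal/mol for the barrier turned out 4.0 kcal/mol too low. The barrier comes from a single initial conformer.

How far have the two bonds changed? GFN2-xTB yielded both the charges and the Wiberg bond orders. On that measure the calculation sets a bond order of 0.39 for N6-C1 at the saddle point beside a bond order of 0.48 for C1-Br8.

What about the lengths? Take the bond that forms. The optimised structures place an N6-C1 distance of 1.49 Å at the product end of the path beside N6-C1 at 1.91 Å in the transition state. The guess of 2.02 Å for N6-C1 was 0.11 Å too long.

Then turn to the bond that breaks, where you find C1-Br8 at 1.96 Å at the reactant end of the path and a C1-Br8 distance of 2.55 Å at the saddle point. The guess of 2.57 Å for C1-Br8 ended up 0.02 Å too long. The potential approximates ωB97M-V in def2-TZVPD.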